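`CCC(=O)[N-:5][N+:1](C)=[CH2:8].COC[C:3]#[CH:4]>>CCC(=O)[N:5]1[N:1](C)[CH2:8][CH:4]=[C:3]1COC`

`CCC(=O)[N-:5][N+:1](C)=[CH2:8].c1csc([C:3]#[CH:4])c1>>CCC(=O)[N:5]1[N:1](C)[CH2:8][CH:4]=[C:3]1c1cccs1`

Each of the two reactions drawn here, read from left to right, is a 1,3-dipolar cycloaddition of an azomethine imine to an alkyne.

What stays the same in the methoxymethyl member and the 2-thienyl member is the azomethine imine. It is a three-atom chain: C8, a methylene end, is double-bonded to N1, which carries a methyl group and the formal plus charge; N1 is joined to N5, which carries the formal minus charge and a propanoyl group. The partner in each case is a terminal alkyne, with C4 as the end carbon bearing hydrogen and C3 as the inner carbon. Two bonds form in each reaction: C8-C4 joins the methylene end to the terminal alkyne carbon, and N5-C3 joins the negatively charged nitrogen to the inner alkyne carbon. C8-N1 drops to a single bond, and the triple bond C4-C3 ends up as a double bond. No bond breaks outright.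

The one group that changes is the substituent on the alkyne. It is attached directly to C3, an atom that takes one of the new bonds. In the methoxymethyl member it is a methylene carrying a methoxy oxygen; in the 2-thienyl member it is a thiophene ring linked through the carbon beside sulfur.

Each product is a neutral five-membered ring with two neighbouring nitrogens and three carbons. In it N5 keeps the propanoyl group, N1 keeps the methyl group, and the changed group stands on C3, the alkene carbon bonded to N5.

Gaps of 1.0 kcal/mol or less are left uncalled; the two barriers have the same kind of zero: the separated molecules; all barriers here come from one level, B3LYP-D3(BJ)/def2-SVP, in the gas phase; both kinds of energy rest on the geometries computed at B3LYP-D3(BJ)/def2-SVP, and the harmonic frequencies are computed there too; for the free energies every molecule counts as an ideal gas at 1 atm and 298.15 K; two freely moving molecules have become one body at the saddle point, which trades translation and rotation for vibration, and the free energy counts this trade where the electronic energy does not.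

The barriers in electronic energy are 6.4 kcal/mol for the methoxymethyl member and 5.0 kcal/mol for the 2-thienyl member: the two lie 1.4 kcal/mol apart, and the 2-thienyl member has the lower barrier.

In free energy one finds a barrier of 20.4 kcal/mol for the methoxymethyl member and of 18.6 kcal/mol for the 2-thienyl member; the gap is 1.8 kcal/mol, and the lower barrier is the 2-thienyl member's.

Going from electronic energy to free energy, the barrier of the methoxymethyl member moves by +14.0 kcal/mol, that of the 2-thienyl member by +13.6 kcal/mol; the 2-thienyl member's barrier less the methoxymethyl member's makes a gap of -1.4 kcal/mol before the change and of -1.8 kcal/mol after, a move of 0.4 kcal/mol.

Over 147 counted pairs, made of 168 reactions of this class, a single barrier moves by a median of 13.7 kcal/mol, the gap of a pair by a median of 0.6 kcal/mol, signs left aside; eight of ten gaps stay within 1.0 kcal/mol; 103 of the pairs have a gap that is called in electronic energy: in free energy the order is kept in 92 of these, turned round in none and too close to call in 11; this pair is among those counted.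

As for a further pair of this class, carry the gap over from electronic energy to free energy unchanged and allow 1.0 kcal/mol, which covers eight cases of ten; against a gap's 0.6 kcal/mol, a barrier's own median move is 13.7 kcal/mol: twice as much or more; none of these numbers says how accurate the harmonic treatment is.

This pair's own move of the gap, 0.4 kcal/mol, lies within the 1.0 kcal/mol that covers eight cases of ten; the pair's order holds: the 2-thienyl member has the lower barrier in electronic energy and in free energy.

How often such an estimate holds was counted on some computed cases of the class; for further cases it may hold less often.

Outside that comparison, on the same geometries, the more reliable ωB97M-V/def2-TZVP gives electronic barriers of 11.6 kcal/mol for the methoxymethyl member and 12.0 kcal/mol for the 2-thienyl member. By those values the two barriers are too close to rank. In free energy, by the same corrections as above, they become 25.6 kcal/mol for the methoxymethyl member and 25.6 kcal/mol for the 2-thienyl member, so there the two barriers are too close to rank.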